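The methoxy member: `N#C[C:4]#[N+:9][O-:5].CO/[CH:2]=[CH:7]/[N+](=O)[O-]>>CO[C@H:2]1[O:5][N:9]=[C:4](C#N)[C@@H:7]1[N+](=O)[O-]`. The ethyl member: `N#C[C:4]#[N+:9][O-:5].CC/[CH:2]=[CH:7]/[N+](=O)[O-]>>CC[C@@H:2]1[O:5][N:9]=[C:4](C#N)[C@H:7]1[N+](=O)[O-]`. Taken from left to right as drawn, the one reaction is a 1,3-dipolar cycloaddition of a nitrile oxide to an alkene and so is the other.

A single change separates the two reactions: C2 bears a methoxy group in the methoxy member and an ethyl group in the ethyl member. On the left-hand side of each reaction stand two molecules: a nitrile oxide, in which C4 carries a cyano group and is triple-bonded to N9, with N9 bonded to O5, and an alkene, in which C2 is double-bonded to C7 and C7 carries a nitro group. On the right-hand side stands one molecule with a ring of five atoms, running C2, O5, N9, C4, C7 and closing back to C2. Two bonds are new there, C4-C7 and O5-C2. The C4-N9 triple bond drops to a double bond, and the C7-C2 double bond drops to a single bond. The formal charges on N9 and O5 are gone. The changed group stands directly on C2, an atom whose bonds change, on both sides of the reaction: on the left-hand side on an alkene carbon, on the right-hand side on a ring carbon bonded to O5 and C7. It is thereby next to C7 and, on the right-hand side, next to O5, both of them atoms whose bonds change as well.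

Reaction energies are ranked with their signs, the more negative being the lower, and not ranked at 1.0 kcal/mol or less apart; the four reaction energies are electronic energies, computed for the gas phase; reactants and products keep the structures optimised at B3LYP-D3(BJ)/def2-SVP, at whichever level their energy is computed; a reaction energy is, for both members, the difference between the separate, relaxed molecules of the two sides, left-hand side subtracted from right-hand side. At B3LYP/def2-SVP, -30.7 kcal/mol is computed as the reaction energy of the methoxy member, -32.1 kcal/mol as that of the ethyl member; the two differ by 1.4 kcal/mol, with the ethyl member the lower. For the reaction energy at B3LYP-D3(BJ)/def2-SVP the calculation returns -36.4 kcal/mol for the methoxy member and -38.6 kcal/mol for the ethyl member; the ethyl member's reaction energy is the lower of the two, by 2.2 kcal/mol. The ethyl member's reaction energy less the methoxy member's equals the energy of an exchange on paper, in which the ethyl member's reaction runs forwards and the methoxy member's backwards. Putting B3LYP-D3(BJ)/def2-SVP in place of B3LYP/def2-SVP shifts the methoxy member's reaction energy by -5.7 kcal/mol and the ethyl member's by -6.5 kcal/mol; that takes the difference from -1.4 kcal/mol to -2.2 kcal/mol: a change of 0.8 kcal/mol. For 865 pairs from 961 reactions of the class, 0.6 kcal/mol is the median size of a difference's change, 7.4 kcal/mol that of a reaction energy's shift; in eight pairs out of ten the change is 1.3 kcal/mol or less; for the 597 pairs that can be ranked at B3LYP/def2-SVP, the ranking at B3LYP-D3(BJ)/def2-SVP is the same in 528, reversed in 8 and too close to call in 61; that count includes this pair. If the pair is a new one of this class, the difference at B3LYP-D3(BJ)/def2-SVP can be put equal to the one at B3LYP/def2-SVP, a rule that is off by 1.3 kcal/mol or less eight times out of ten; in 528 of the 597 ranked pairs the lower member stays the same; one reaction energy alone shifts by 7.4 kcal/mol in the median, at least double the 0.6 kcal/mol of a difference; the accuracy of either level is not what these counts test. The rule, applied to this pair, misses by 0.8 kcal/mol, within the 1.3 kcal/mol allowed; at B3LYP/def2-SVP as at B3LYP-D3(BJ)/def2-SVP, the lower reaction energy belongs to the ethyl member.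

How often such an estimate holds was counted on some computed cases of the class; for further cases it may hold less often.

B3LYP-D3(BJ)/def2-SVP puts the reaction energies too high: on the same geometries ωB97M-V/def2-TZVP gives -47.0 kcal/mol for the methoxy member and -48.0 kcal/mol for the ethyl member. By those values the two reaction energies are too close to rank.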